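The imine `C[N:5]=[CH2:4]` carries a methyl group on N5, and N5 is joined by a double bond to C4, a methylene carbon with two hydrogens. Dimethyl ether `C[O:9][CH3:6]` has O9 between two methyl groups, and the carbon of one of these is C6. The product as drawn is `C[N:5]([CH2:4][O:9]C)[CH3:6]`. Sorted by what happens to the bonds, this step stands with steps that start from two molecules, from a public data set, recomputed alike, in which likewise a carbon-nitrogen bond forms, a carbon-oxygen bond forms, a carbon-oxygen bond breaks and a carbon-nitrogen double bond becomes a single bond. The class takes in which changing bonds share an atom and leaves out all else in a structure; in size the members go up to 10 non-hydrogen atoms. The reacting atoms are C4 and N5 of the imine and O9 and C6 of the ether. Both atoms of the imine's double bond take a new partner from the ether, whose oxygen is separated from one of its methyl groups. C6-O9 breaks, and C6-N5 forms, so the methyl group at C6 passes from oxygen to nitrogen. O9 keeps its other methyl group and binds to the imine carbon as O9-C4 forms. The C4-N5 double bond drops to a single bond. At the saddle point, the reacting atoms form a ring of four atoms, in the sequence C4, N5, C6, O9. In the product, N5 bears two methyl groups and C4, while C4 is a methylene carbon that now also bears the methoxy oxygen O9.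

Gas phase, electronic energies, barriers from the separated molecules; the geometries come from B3LYP-D3(BJ)/def2-SVP. 77.6 kcal/mol at M06-2X/def2-TZVP, 74.9 kcal/mol at ωB97M-V/def2-TZVP: this step's barrier moves by -2.7 kcal/mol between the two. Eight of ten of the 70 steps of its class computed alike show a move between -3.7 kcal/mol and -1.7 kcal/mol, with a median of -2.6 kcal/mol: this step lies inside that span. The barrier at ωB97M-V/def2-TZVP of a next step computed alike is estimated by its barrier at M06-2X/def2-TZVP with the class's median added, give or take 1.1 kcal/mol: of the steps counted, eight of ten or more bear that out. Left as it stands, this step's 77.6 kcal/mol at M06-2X/def2-TZVP lies 2.7 kcal/mol from its barrier at ωB97M-V/def2-TZVP; adding the median gives 75.0 kcal/mol and leaves 0.1 kcal/mol: within the allowance. This step is itself among the 70 steps counted.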